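Which bonds must be made and broken in `[cH:3]1[cH:8][n:5][n:6][cH:1][n:7]1.CC(C)C[CH:2]=[CH2:11]>>CC(C)C[C@@H:2]1[C@H:8]2[CH:3]=[N:7][C@H:1]([N:6]=[N:5]2)[CH2:11]1`, and what barrier does the calculation give for this step?

The step drawn here, read from left to right, is a Diels-Alder reaction of an azine with an alkene.

The bonds to be made are C8-C2 and C1-C11, and no bond breaks; each of the other changes on the list is a change of bond order. The azine is a six-membered ring of three carbons and three nitrogens, running C3, C8, N5, N6, C1, N7 and back to C3. N5 and N6 are neighbours, while N7 stands alone between C1 and C3. C1, C3 and C8 each bear one hydrogen, and the ring carries no substituent. C8 lies between C3 and N5, and C1 lies between N6 and N7; the two reacting ring carbons are separated by two atoms on each side of the ring. The alkene is a terminal one. C11 is its methylene end, with two hydrogens, and C2 bears one hydrogen and an isobutyl group. C2 bonds to C8, and C11 bonds to C1. C2-C11 drops to a single bond. In the ring, C8-N5, N6-C1, C3-C8 and C1-N7 each drop to a single bond. N5-N6 rises to a double bond, and C3-N7 rises to a double bond. The product is bicyclic, with C8 and C1 as bridgeheads, each bearing one hydrogen, and its three two-atom bridges are C3-N7, N5-N6 and C2-C11.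

Electronic energies in the gas phase, barriers from the separated molecules; both levels on geometries from B3LYP-D3(BJ)/def2-SVP. Between B3LYP/def2-SVP and B3LYP-D3(BJ)/def2-SVP this step's barrier moves by -9.3 kcal/mol: from 25.2 kcal/mol to 15.9 kcal/mol. That move has a median of -10.9 kcal/mol in its class (221 steps computed alike) and runs from -12.2 kcal/mol to -9.5 kcal/mol in eight of ten: this step lies over the upper end of that span. For a next step of this class computed alike: add the class's median to the barrier at B3LYP/def2-SVP and allow for 1.4 kcal/mol: so near the sum came to the barrier at B3LYP-D3(BJ)/def2-SVP in eight of ten or more of these steps. On this step itself 25.2 kcal/mol with the median added gives 14.3 kcal/mol, 1.6 kcal/mol from the 15.9 kcal/mol at B3LYP-D3(BJ)/def2-SVP: outside that allowance.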